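`COc1cccc(CC[S@@H+:9][SiH2-:1])c1>>COc1cccc(CC[S:9][SiH3:1])c1`

`FC(F)CC[S@@H+:9][SiH2-:1]>>FC(F)CC[S:9][SiH3:1]`

One class holds both reactions shown: taken from left to right as drawn, either one is a shift of a hydrogen from sulfur to silicon in the Lewis adduct of a silylene with a single thiol molecule, the second half of the insertion into the S-H bond, computed in the gas phase.

Both reactions share one reacting core and one chain: a sulfur atom, S9, bonded to a silicon atom, Si1, with two methylene carbons joining S9 to the group that varies. On the left-hand side of the 3-methoxyphenyl member and of the difluoromethyl member alike stands the adduct. There S9 carries three bonds, to the chain, to Si1 and to the hydrogen H9, along with a formal positive charge, while Si1 carries two hydrogens and a formal negative charge. On the right-hand side of each stands an uncharged molecule: S9 has two bonds, to the chain and to Si1, and Si1 has three hydrogens, the former H9 among them. The right-hand side has one bond that the left-hand side lacks, Si1-H9, and S9-H9 is lost. The one group changed from member to member stands at the end of the chain: a 3-methoxyphenyl ring, bonded through a ring carbon, in the 3-methoxyphenyl member, and a difluoromethyl group in the difluoromethyl member. On each side of both reactions that group stands further off from the reacting atoms: two methylene carbons separate it from S9, and Si1 and H9 lie beyond S9.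

Right-hand side less left-hand side, taken between the reactant and the product, each at its lowest located minimum: that is either member's reaction energy; neither the level nor the medium changes: each number is a reaction energy at B3LYP-D3(BJ)/def2-SVP in the gas phase; reactants and products keep the structures optimised at B3LYP-D3(BJ)/def2-SVP, where their harmonic frequencies are computed as well; a difference of 1.0 kcal/mol or less is too close to call; above that, the lower reaction energy is the more negative or less positive one; free energy is meant at 298.15 K, with each molecule as an ideal gas at 1 atm.

In electronic energy the reaction energy of the 3-methoxyphenyl member is -43.9 kcal/mol and that of the difluoromethyl member -44.4 kcal/mol; with a difference of 0.5 kcal/mol no lower member is named.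

For the reaction energy in free energy the calculation returns -41.4 kcal/mol for the 3-methoxyphenyl member and -43.4 kcal/mol for the difluoromethyl member; the difluoromethyl member's reaction energy is the lower of the two, by 2.0 kcal/mol.

The difluoromethyl member's reaction energy less the 3-methoxyphenyl member's equals the energy of an exchange on paper, in which the difluoromethyl member's reaction runs forwards and the 3-methoxyphenyl member's backwards.

The shifts from electronic energy to free energy are +2.5 kcal/mol (the 3-methoxyphenyl member) and +1.0 kcal/mol (the difluoromethyl member): the difference goes from -0.5 kcal/mol to -2.0 kcal/mol, a change of 1.5 kcal/mol.

For 123 counted pairs from 117 reactions of the class, 0.6 kcal/mol is the median size of a difference's change, 1.2 kcal/mol that of a reaction energy's shift; in eight pairs out of ten the change is 1.3 kcal/mol or less; of 60 pairs with a lower member in electronic energy, that member is still the lower in free energy in 30, the other one in none, and the call is too close in 30; the pairs counted for the class include this pair.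

If a further pair from the class is to be judged, take the difference in free energy to be its value in electronic energy: within 1.3 kcal/mol of that value eight times out of ten; the ranking is kept in 30 of 60 ranked pairs; a difference changes by 0.6 kcal/mol in the median, a reaction energy on its own shifts by 1.2 kcal/mol: at least twice as much; the accuracy of the harmonic treatment is not what these counts test.

This pair's own difference changes by 1.5 kcal/mol between the two settings, outside the rule's 1.3 kcal/mol; in electronic energy no lower member can be named, while in free energy the difluoromethyl member lies lower.

How often such an estimate holds was counted on some computed cases of the class; for further cases it may hold less often.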